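`C[O:7][CH2:8][C@H:5](C#N)[CH3:4]`

Take nothing on trust and start with what is drawn. C5 carries a cyano group, a hydrogen and the methyl carbon C4. Next to C5 stands the methylene carbon C8, which is joined to the ether oxygen O7, and the other partner of O7 is a second methyl group. The reaction as drawn is `C[O:7][CH2:8][C@H:5](C#N)[CH3:4]>>C[O:7][CH3:4].N#C[CH:5]=[CH2:8]`. Read from the two sides, O7-C4 forms, C5-C4 breaks, O7-C8 breaks, and C8-C5 rises to a double bond. One bond forms and two break, and the reacting atoms O7, C4, C5 and C8 form a ring of four atoms at the transition state.

The forecaster reasoned that a methyl group must shift poorly across so small a ring. That shift alone would push the barrier up. The forecaster expected the cyano group on C5 to help, so that loosening C4 from C5 should be the cheaper motion and should run ahead of the loss of O7-C8. The forecaster pictured the methyl transfer before the saddle and the loss of O7-C8 behind it, so the path would run in two stages. The forecaster judged that the transition state would be late, with the breaking bonds far on and the new double bond still forming.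

Now to the calculation, where unless something else is named, an energy here is an electronic energy at B3LYP-D3(BJ)/def2-SVP in the gas phase, and a barrier is counted from the minimum at the reactant end of the path. Bond orders are Wiberg bond orders in the IAO basis. How far is C4 from O7, and how far from C5? At 26% of the stretch of the path in which the bonds change the electronic energy at B3LYP-D3(BJ)/def2-SVP in the gas phase is 81.6 kcal/mol above the minimum at the reactant end of the path, with O7-C4 at 2.16 Å (bond order 0.15), C5-C4 at 2.32 Å (0.67), O7-C8 at 1.43 Å (0.91).

Where does the transition state lie? The transition state comes at 45% of the stretch of the path in which the bonds change. How far have the bonds come at that point? The blind forecast that the transition state would be late does not hold: judged by how far the bond changes have come at the transition state, 40% on average (under 40% early, over 60% late), the transition state is central; the per cent of the stretch says where it lies on the way, which is another measure. And which bond is out in front there? At the transition state, O7-C4 is less advanced than C5-C4, and at the transition state, O7-C8 is less advanced than C5-C4.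

Do the two breaking bonds change together or one after the other? The blind forecast that C5-C4 would change before O7-C8 along the path holds: along the path C5-C4 changes before O7-C8. For these two bonds, C5-C4 reaches half of its change at 39% of the stretch of the path in which the bonds change, and O7-C8 reaches half of its change at 67% of that stretch. How many stages does the path have? The blind forecast that the path would run in two stages does not hold: the path runs in one stage.

How high is the saddle? The calculation finds a barrier in electronic energy above the minimum at the reactant end of the path at ωB97M-V/def2-TZVP//B3LYP-D3(BJ)/def2-SVP in the gas phase that comes to 97.0 kcal/mol. Beside it stands a barrier in electronic energy above the minimum at the reactant end of the path at B3LYP-D3(BJ)/def2-SVP in the gas phase that comes to 90.7 kcal/mol. The blind forecast of 72.0 kcal/mol for the barrier in electronic energy above the minimum at the reactant end of the path at B3LYP-D3(BJ)/def2-SVP in the gas phase lies 18.7 kcal/mol under the calculated value.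

Past the saddle, what remains of O7-C8? At 97% of the stretch of the path in which the bonds change the electronic energy at B3LYP-D3(BJ)/def2-SVP in the gas phase is 42.8 kcal/mol above the minimum at the reactant end of the path, with O7-C4 at 1.41 Å (bond order 0.96), C5-C4 at 2.84 Å (0.01), O7-C8 at 2.06 Å (0.14). At 97% of that stretch the path is not yet at its end: the energy there lies 17.7 kcal/mol above the minimum at the product end of the path. The whole path carries a reaction energy of 25.1 kcal/mol in electronic energy between the minima at the two ends of the path at B3LYP-D3(BJ)/def2-SVP in the gas phase.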